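Start with the ring in which the bonds change, and read it off this reaction: `C[C:7](=O)[C@@H:1](O)/[C:6](C)=[CH:4]\C>>C[C:7](=O)[C@H:4](C)/[C:6](C)=[CH:1]\O`. At the saddle point the reacting atoms C1, C7, C4 and C6 form a ring of four atoms. What do you see on the left? C1 carries the hydroxyl group and joins C7, the carbonyl carbon of the acetyl group, to C6. C6 carries a methyl group and is double-bonded to C4, and C4 carries a methyl group of its own. Now the right side: the acetyl group stands on C4, and the hydroxyl group is still on C1. Which bonds must change? C1-C7 breaks and C7-C4 forms, C1-C6 rises to a double bond, and C6-C4 drops to a single bond. So the acetyl group has moved from C1 to C4, and the double bond now joins C1 and C6.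

The saddle point and the minima on both sides were optimised at B3LYP-D3(BJ)/def2-SVP, in gas phase, and every other level here is a single point on those geometries. That leaves three questions open. How high is the barrier at each level? How far apart do the levels put it? And what becomes of the reaction energy? The level is B3LYP-D3(BJ)/def2-SVP in the gas phase and the energies are given in electronic energy, unless something else is named; a barrier is counted from the minimum at the reactant end of the path.

Take the shifts before the barriers. What does the dispersion term do? At B3LYP-D3(BJ)/def2-SVP, in electronic energy, the D3(BJ) dispersion term lowers the barrier, counted from the minimum at the reactant end of the path, by 1.2 kcal/mol. Now keep the structures and go to the next level on your list. In electronic energy in the gas phase, the change from B3LYP-D3(BJ)/def2-SVP to M06-2X/def2-TZVP//B3LYP-D3(BJ)/def2-SVP raises the barrier, counted from the minimum at the reactant end of the path, by 2.0 kcal/mol. One more level remains. In electronic energy in the gas phase, the change from B3LYP-D3(BJ)/def2-SVP to ωB97M-V/def2-TZVP//B3LYP-D3(BJ)/def2-SVP raises the barrier, counted from the minimum at the reactant end of the path, by 4.0 kcal/mol.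

With the shifts in hand, what are the barriers themselves? In the same order of levels, with the saddle point and the minima on both sides kept as optimised at B3LYP-D3(BJ)/def2-SVP, the barrier in electronic energy above the minimum at the reactant end of the path in the gas phase comes to 55.8 kcal/mol at B3LYP-D3(BJ)/def2-SVP, 57.0 kcal/mol at B3LYP/def2-SVP, 57.8 kcal/mol at M06-2X/def2-TZVP and 59.8 kcal/mol at ωB97M-V/def2-TZVP.

Now the reaction energies, in that order again. For `C/C=C(/C)[C@H](O)C(C)=O` going to `CC(=O)[C@H](C)/C(C)=C\O`, the calculation finds a -6.7 kcal/mol reaction energy in electronic energy between the minima at the two ends of the path at B3LYP-D3(BJ)/def2-SVP in the gas phase. Next to it stands a -6.4 kcal/mol reaction energy in electronic energy between the minima at the two ends of the path at B3LYP/def2-SVP//B3LYP-D3(BJ)/def2-SVP in the gas phase. Then comes a -4.6 kcal/mol reaction energy in electronic energy between the minima at the two ends of the path at M06-2X/def2-TZVP//B3LYP-D3(BJ)/def2-SVP in the gas phase. The last level on your list gives a -4.6 kcal/mol reaction energy in electronic energy between the minima at the two ends of the path at ωB97M-V/def2-TZVP//B3LYP-D3(BJ)/def2-SVP in the gas phase.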